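The bonds to be made and broken are read from the labels of `CC[C:4]#[N+:7][CH-:3]/[C:5](C(F)(F)F)=[N:9]/C>>CC[c:4]1[n:7][cH:3][c:5](C(F)(F)F)[n:9]1C`: C4-N9 forms, and none of the drawn bonds breaks. As drawn, from left to right, this step is a ring closure of a C-imidoyl nitrile ylide to an imidazole. The reactant `CC[C:4]#[N+:7][CH-:3]/[C:5](=[N:9]/C)C(F)(F)F` is an open chain that runs C4, N7, C3, C5, N9. C4 carries an ethyl group and is joined to N7 by a triple bond, and N7 bears a formal positive charge. C3 bears one hydrogen and the formal negative charge, and it is bonded to N7 on one side and to C5 on the other. C5 carries the trifluoromethyl group and is joined by a double bond to N9, which carries a methyl group. The two ends of the chain, C4 and N9, are the atoms that become bonded. Three drawn bonds change their order in the same step: C4-N7 drops to a double bond, C5-N9 drops to a single bond, and C3-C5 rises to a double bond. What is new in the product `CC[c:4]1[n:7][cH:3][c:5](C(F)(F)F)[n:9]1C` is a five-membered ring through C4, N7, C3, C5 and N9, in which N9 is bonded to both C4 and C5 and no atom bears a formal charge. B3LYP-D3(BJ)/def2-SVP for energies, geometries and harmonic frequencies alike, an ideal gas at 298.15 K and 1 atm; in this class one molecule passes through the saddle point, and barriers count from the reactant at its lowest located minimum. Three terms lead from the electronic barrier to the free energy of activation: zero-point energy, thermal enthalpy, and minus the temperature times the entropy, each as a change. +0.5 kcal/mol: that is the correction of this step, whose barrier is 1.1 kcal/mol in electronic energy and 1.6 kcal/mol in free energy. One molecule keeps its translation and nearly all its rotation: the entropy term alone comes to +1.2 kcal/mol. The median of the corrections over 77 counted steps of this class is +0.6 kcal/mol; between +0.1 kcal/mol and +1.2 kcal/mol lie four of five; the step told here lies inside that range. An estimate for a further step of the class: its electronic barrier and 0.6 kcal/mol on top, give or take 0.6 kcal/mol; at least four counted steps in five bear that out. The rule's answer for this step is 1.7 kcal/mol, the calculated barrier 1.6 kcal/mol; they part by 0.1 kcal/mol: inside the margin.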